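`CC(C)(C)[C:9](=[O:5])[N-:2][N+:4]#[C:7]c1ccccc1`

Start with the substituents. On the left, C9 carries a tert-butyl group and a double bond to O5, and it is joined to N2, which bears the negative charge. N2 is bonded to N4, which bears the positive charge. N4 has a triple bond to C7, and C7 carries the phenyl ring. Read along the chain, that gives five atoms in a row: O5, C9, N2, N4, C7. The tert-butyl group stays on C9 and the phenyl ring stays on C7 in the product as drawn, and neither group takes part in any bond change.

The reaction as drawn is `CC(C)(C)[C:9](=[O:5])[N-:2][N+:4]#[C:7]c1ccccc1>>CC(C)(C)[c:9]1[o:5][c:7](-c2ccccc2)[n:4][n:2]1`.

The step drawn here, read from left to right, is a ring closure of an N-acyl nitrile imine to a 1,3,4-oxadiazole.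

The product is a five-membered ring of two carbons, two nitrogens and one oxygen, and it carries no formal charge. Now the bonds, where by bond order is meant the Wiberg bond order in the IAO basis. C7-O5 is the new bond, and it closes the ring. Written with localised bonds, the product has C9-O5 as a single bond and N2-C9 as a double bond. The triple bond C7-N4 is written there as a double bond.

Those are the changes to follow through the calculation. Unless something else is named, an energy here is an electronic energy at B3LYP-D3(BJ)/def2-SVP in the gas phase, and a barrier is counted from the minimum at the reactant end of the path. The path has a single stage.

How far apart are C7 and O5 near the start of the stretch in which the bonds change? 2% into the stretch of the path in which the bonds change, the electronic energy at B3LYP-D3(BJ)/def2-SVP in the gas phase stands at 5.2 kcal/mol above the minimum at the reactant end of the path; C7-O5 is 2.56 Å long (bond order 0.10).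

Next comes the top of the climb. Where does the transition state lie? The transition state lies at 29% of the stretch of the path in which the bonds change. Judged by how far the bond changes have come, the transition state is early.

How high is that point? The calculation gives a barrier in electronic energy above the minimum at the reactant end of the path at B3LYP-D3(BJ)/def2-SVP in the gas phase that comes to 6.4 kcal/mol. Beside it stands a barrier in electronic energy above the minimum at the reactant end of the path at ωB97M-V/def2-TZVP//B3LYP-D3(BJ)/def2-SVP in the gas phase that comes to 5.0 kcal/mol.

Now look at C7-O5 at the transition state. 29% into the stretch of the path in which the bonds change, the electronic energy at B3LYP-D3(BJ)/def2-SVP in the gas phase stands at 6.4 kcal/mol above the minimum at the reactant end of the path; C7-O5 is 2.31 Å long (bond order 0.21).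

The point at 29% of that stretch is not the path's end: its energy stands 39.0 kcal/mol above the minimum at the product end of the path. The step has a reaction energy in electronic energy between the minima at the two ends of the path at B3LYP-D3(BJ)/def2-SVP in the gas phase that comes to -32.6 kcal/mol.

At what point of the stretch has C7-O5 gone through the middle of its change? C7-O5 reaches half of its change at 63% of the stretch of the path in which the bonds change. On the same geometries the more reliable ωB97M-V/def2-TZVP gives this step a reaction energy of -42.2 kcal/mol.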